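The two partners are `C[C:4]#[N+:8][CH2-:5]` and `CCC(=O)[C:3](C)=[CH2:6]`. The nitrogen partner has a methyl group on C4, and C4 is triply bonded to N8, which holds the formal positive charge; N8 is also bonded to C5, a bare methylene end with the formal negative charge. The ketone partner has a methyl group and a carbonyl group on C3, an ethyl group stands on the far side of that carbonyl group, and C3 is doubly bonded to C6, an unsubstituted methylene end. Each partner brings one substituted carbon, C4 or C3, and one carbon without a carbon substituent, C5 or C6.

Two carbon-carbon bonds must form, and the atoms can pair in two ways. The substituted carbon at substituted carbon path joins C4 to C3 and C5 to C6, as drawn in `C[C:4]#[N+:8][CH2-:5].CCC(=O)[C:3](C)=[CH2:6]>>CCC(=O)[C@@:3]1(C)[C:4](C)=[N:8][CH2:5][CH2:6]1`. The substituted carbon at unsubstituted carbon path joins C4 to C6 and C5 to C3, as drawn in `C[C:4]#[N+:8][CH2-:5].CCC(=O)[C:3](C)=[CH2:6]>>CCC(=O)[C@@:3]1(C)[CH2:5][N:8]=[C:4](C)[CH2:6]1`. On both paths C3-C6 drops to a single bond. Each product, `CCC(=O)[C@:3]1(C)[CH2:6][CH2:5][N:8]=[C:4]1C` or `CCC(=O)[C@@:3]1(C)[CH2:5][N:8]=[C:4](C)[CH2:6]1`, is a five-membered ring holding one nitrogen atom and a carbon-nitrogen double bond. The ring of the substituted carbon at substituted carbon path has C3 bonded to C4 and C6, and the ring of the other path has C3 bonded to C5 and C6.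

The forecaster reasoned that C5 would be the most nucleophilic carbon of the dipole. It reasoned that the ketone would polarize the alkene and make C6 its most electrophilic carbon. The forecaster argued that joining C5 to C6 should suit both partners, and that the rival pairing would run against their polarization. The forecaster judged that two methyl-bearing carbons in bonding contact should trim the margin, but that the electronic preference should dominate. The forecaster expected that the substituted carbon at substituted carbon path would have the lower barrier.

From here on, energies are given in electronic energy at ωB97M-V/def2-TZVP//B3LYP-D3(BJ)/def2-SVP in the gas phase and a barrier is counted from the separated molecules, unless something else is named. On the ordering of the two barriers, the blind forecast that the substituted carbon at substituted carbon path would have the lower barrier holds: the barrier in electronic energy above the separated molecules at ωB97M-V/def2-TZVP//B3LYP-D3(BJ)/def2-SVP in the gas phase on the substituted carbon at substituted carbon path, -0.2 kcal/mol, is lower than that on the substituted carbon at unsubstituted carbon path, 1.1 kcal/mol. The blind forecast of 3.0 kcal/mol for the gap by which the substituted carbon at substituted carbon path would lie below the other, both barriers taken in electronic energy above the separated molecules at ωB97M-V/def2-TZVP//B3LYP-D3(BJ)/def2-SVP in the gas phase, came out 1.7 kcal/mol too large, which counts as a hit.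

For the transition states, the bond orders are of Wiberg's kind, in the IAO basis, at B3LYP-D3(BJ)/def2-SVP. Both transition states are s-trans, with the oxygen of the non-reacting carbonyl group on C3 on the side of its bond to C3 away from the double bond C3-C6. Each path has two forming bonds to follow. At the saddle point of the pairing that joins C4 to C3, C4-C3 stands at 14% of its change in bond order at the transition state of the substituted carbon at substituted carbon path, and C5-C6 stands at 26% of its change in bond order. At the saddle point of the pairing that joins C4 to C6, C4-C6 stands at 25% of its change in bond order at the transition state of the substituted carbon at unsubstituted carbon path, and C5-C3 stands at 14% of its change in bond order. The transition state is early in both paths, and the two paths are about the same in the mean share of their change in bond order that the two forming bonds have made and the synchronicity, all at the transition state.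

The two saddle points differ in which atoms meet: C5 faces C6 on one path and C3 on the other. For the comparison of the paths, the substituted carbon at substituted carbon path is favoured over the substituted carbon at unsubstituted carbon path, of the paths computed, and the barrier in electronic energy above the separated molecules at ωB97M-V/def2-TZVP//B3LYP-D3(BJ)/def2-SVP in the gas phase of the substituted carbon at unsubstituted carbon path lies 1.3 kcal/mol above that of the substituted carbon at substituted carbon path.

The two ring products come next. The reaction energy in electronic energy between the separate, relaxed molecules of the two sides at ωB97M-V/def2-TZVP//B3LYP-D3(BJ)/def2-SVP in the gas phase on the substituted carbon at substituted carbon path, -75.8 kcal/mol, and that on the substituted carbon at unsubstituted carbon path, -76.4 kcal/mol, are about the same.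

The barriers can also be set side by side once more, with the energies of the method that supplied the geometries: the barrier in electronic energy above the separated molecules at B3LYP-D3(BJ)/def2-SVP in the gas phase on the substituted carbon at unsubstituted carbon path, -2.6 kcal/mol, is higher than that on the substituted carbon at substituted carbon path, -3.9 kcal/mol.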